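Look first at what sits on the reacting atoms. In `CC[C:4](C)=[N+:2]=[N-:9]`, C4 carries an ethyl and a methyl group and is joined to N2, with N9 at the end of the chain. In `C[Se][CH:6]=[CH2:7]`, C6 bears the methylselanyl group, while C7 is a plain methylene end. What has to happen? C4-C6 forms and N9-C7 forms, so a ring closes, and you get `CC[C@@]1(C)N=NC[C@H]1[Se]C`. At the saddle point the reacting atoms form a ring of five atoms.

How high would you put the climb from the drawings alone? A forecaster who saw only the structures reasoned that the two alkyl groups should make C4 more nucleophilic. It reasoned that the selenium group should push electron density into the alkene as well. The forecaster judged such a pairing to be electronically mismatched, so it expected a barrier above that of easy additions of this kind. It also expected the meeting of two substituted carbons to add to the cost. For the reaction energy, the forecaster reasoned that trading two pi bonds for two sigma bonds should release a good deal of energy, and it expected the packed neighbouring centres to take some of that back.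

Now you need a convention before any energy is quoted: unless something else is named, an energy here is an electronic energy at ωB97M-V/def2-TZVP on geometries from B3LYP-D3(BJ)/def2-SVP in the gas phase, and a barrier is counted from the separated molecules. On that footing, the calculation finds a barrier of 12.3 kcal/mol in electronic energy above the separated molecules at ωB97M-V/def2-TZVP//B3LYP-D3(BJ)/def2-SVP in the gas phase. On the height of the climb, the blind forecast of 17.0 kcal/mol for the barrier in electronic energy above the separated molecules at ωB97M-V/def2-TZVP//B3LYP-D3(BJ)/def2-SVP in the gas phase came out 4.7 kcal/mol too high. And across the whole step? The blind forecast of -38.0 kcal/mol for the reaction energy in electronic energy between the separate, relaxed molecules of the two sides at ωB97M-V/def2-TZVP//B3LYP-D3(BJ)/def2-SVP in the gas phase came out 3.1 kcal/mol too high.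

What do other levels make of the same saddle point? Here they stand side by side: keeping the structures of the saddle point and of the minima on both sides as B3LYP-D3(BJ)/def2-SVP gave them, the barrier in electronic energy above the separated molecules in the gas phase is 9.6 kcal/mol at B3LYP-D3(BJ)/def2-SVP, 16.4 kcal/mol at B3LYP/6-31G(d), 11.8 kcal/mol at B3LYP-D3(BJ)/def2-TZVP, 10.7 kcal/mol at PBE0-D3(BJ)/def2-TZVP and 12.3 kcal/mol at ωB97M-V/def2-TZVP. Take the shifts one at a time. Set against B3LYP-D3(BJ)/def2-SVP, B3LYP/6-31G(d)//B3LYP-D3(BJ)/def2-SVP raises the barrier, counted from the separated molecules, by 6.8 kcal/mol, both in electronic energy in the gas phase. With the wider basis, set against B3LYP-D3(BJ)/def2-SVP, B3LYP-D3(BJ)/def2-TZVP//B3LYP-D3(BJ)/def2-SVP raises the barrier, counted from the separated molecules, by 2.3 kcal/mol, both in electronic energy in the gas phase. For the other hybrid functional, set against B3LYP-D3(BJ)/def2-SVP, PBE0-D3(BJ)/def2-TZVP//B3LYP-D3(BJ)/def2-SVP raises the barrier, counted from the separated molecules, by 1.1 kcal/mol, both in electronic energy in the gas phase.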